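`C/[N+:8]([O-:5])=[CH:2]/C1CC1.C[C:6]#[CH:7]`

The ring to watch has five atoms, C2, N8, O5, C7 and C6, labelled in this drawing: `C/[N+:8]([O-:5])=[CH:2]/C1CC1.C[C:6]#[CH:7]>>C[N:8]1[O:5][CH:7]=[C:6](C)[C@@H:2]1C1CC1`. One partner is a nitrone. Its N8 carries a methyl group and the formal positive charge, O5 sits on N8 with the formal negative charge, and N8 is double-bonded to C2. C2 bears one hydrogen and a cyclopropyl group. The other partner is propyne, a terminal alkyne: C7 is the end carbon with its hydrogen, and C6 is the inner alkyne carbon, with a methyl group on it. Note the pairing as drawn: the carbon end of the nitrone meets the methyl-bearing alkyne carbon, and the oxygen meets the terminal one. C2-C6 forms and O5-C7 forms, while C2-N8 drops to a single bond and C6-C7 drops to a double bond. What is new in the product is a closed five-membered ring with its one double bond between C6 and C7; the formal charges on N8 and O5 are gone, and C2 is now a saturated ring carbon.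

Of this reaction's class 43 reactions are computed by us and summarised on a card (the numbers of one class's reactions, counted together); each is, as drawn, a 1,3-dipolar cycloaddition of a nitrone to an alkyne; these reactions all pair a nitrone with a terminal alkyne; of each the card counts the path that bonds the substituted carbon of the alkyne to the carbon end of the dipole. From member to member of the card the group on the nitrone's carbon and the group on the triple bond change; as drawn they differ in nothing else. A barrier counts from the separated molecules; all energies are electronic, at ωB97M-V/def2-TZVP//B3LYP-D3(BJ)/def2-SVP in the gas phase. The card's barriers have a median of 9.8 kcal/mol; eight of ten lie between 7.8 kcal/mol and 16.5 kcal/mol. On its own members, one left out at a time, the card's estimate errs by 2.6 kcal/mol on the mean and stays within two kcal/mol for 53% of them. Without this reaction in the count the card's median, its estimate, is 9.6 kcal/mol. 16.7 kcal/mol is the barrier from this reaction's own calculation. That lies over the upper end of the span of the card's middle eight tenths. Estimate and calculation lie 7.1 kcal/mol apart, the estimate too low; on the mean the card errs by 2.6 kcal/mol, so this miss is the larger. At the saddle point, for C2-C6 eight of ten of the card's reactions have 2.22 Å to 2.32 Å, the card estimates 2.25 Å, and the calculation gives 2.22 Å; for O5-C7 eight of ten of the card's reactions have 1.95 Å to 2.09 Å, the card estimates 2.02 Å, and the calculation gives 2.08 Å.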